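`Cl[C:4]#[N+:9][O-:1].C[C:5](C)=[CH2:7]>>C[C:5]1(C)[O:1][N:9]=[C:4](Cl)[CH2:7]1`

`[CH:4]#[N+:9][O-:1].C[C:5](C)=[CH2:7]>>C[C:5]1(C)[O:1][N:9]=[CH:4][CH2:7]1`

Each of the two reactions drawn here, read from left to right, is a 1,3-dipolar cycloaddition of a nitrile oxide to an alkene.

Same in the chloro member and the hydrogen member: the alkene, whose methylene end C7 is double-bonded to C5, with two methyl groups on C5. Its partner in each is a nitrile oxide, a chain of C4, N9 and O1, with a triple bond C4-N9, a formal plus charge on N9 and a formal minus charge on O1. Two bonds form: C4-C7 and O1-C5. No bond breaks as drawn; C7-C5 drops to a single bond and C4-N9 drops to a double bond. The one group changed sits on C4, itself a reacting atom: chlorine in the chloro member, hydrogen in the hydrogen member. Each product is a ring of five atoms, an isoxazoline running C5, O1, N9, C4, C7, and C4 still carries its group there.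

Both kinds of energy are asked on one set of geometries, optimised at B3LYP-D3(BJ)/def2-SVP, with the harmonic frequencies from there; the numbers compared are barriers at B3LYP-D3(BJ)/def2-SVP in the gas phase; a barrier means, for both members, the height above the separated molecules; which barrier is the lower is said only for gaps over 1.0 kcal/mol; a zero-point-corrected energy holds the electronic energy and the zero-point energy of the harmonic vibrations.

In electronic energy the barrier is 3.6 kcal/mol for the chloro member and 9.6 kcal/mol for the hydrogen member: the two lie 6.0 kcal/mol apart, and the chloro member has the lower barrier.

The chloro member comes to a barrier of 4.3 kcal/mol in the zero-point-corrected energy, the hydrogen member to one of 10.9 kcal/mol; the gap is 6.6 kcal/mol, and the lower barrier is the chloro member's.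

From electronic energy to the zero-point-corrected energy the chloro member's barrier moves by +0.7 kcal/mol and the hydrogen member's by +1.3 kcal/mol; the hydrogen member's barrier less the chloro member's makes a gap of +6.0 kcal/mol before the change and of +6.6 kcal/mol after, a move of 0.6 kcal/mol.

With 781 pairs of 884 reactions of this class counted, the sizes of the moves have these medians: 0.8 kcal/mol for a barrier, 0.2 kcal/mol for a gap; for eight of ten gaps the move is 0.4 kcal/mol or less; of the 445 pairs whose gap is called in electronic energy, the order is kept in the zero-point-corrected energy by 422, turned round by none and too close to call for 23; the count holds this pair too.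

Should a further pair of this class come up, the estimate of the gap in the zero-point-corrected energy is the gap in electronic energy, to within 0.4 kcal/mol in eight cases of ten; a single barrier is another matter: its median move, 0.8 kcal/mol, is at least twice the gap's, 0.2 kcal/mol; how true the harmonic treatment is lies outside these numbers.

Here the gap moves by 0.6 kcal/mol and so lies beyond the 0.4 kcal/mol that eight of ten keep; the chloro member has the lower barrier in electronic energy and in the zero-point-corrected energy alike: the order holds.

How often such an estimate holds was counted on some computed cases of the class; for further cases it may hold less often.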